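`FC(F)(F)[C:4]1=[N:5][C@@H:1](c2ccccc2Cl)[CH2:6]1>>FC(F)(F)[C:4](/[N:5]=[CH:1]/c1ccccc1Cl)=[CH2:6]`

`CCC(=O)[C@H:1]1[CH2:6][C:4](C(F)(F)F)=[N:5]1>>CCC(=O)/[CH:1]=[N:5]/[C:4](C(F)(F)F)=[CH2:6]`

One class holds both reactions shown: taken from left to right as drawn, either one is a four-electron ring opening of a 1-azetine.

One group is swapped between the two, and it is the group on C1: a 2-chlorophenyl group in the 2-chlorophenyl member, a propanoyl group in the propanoyl member. Left-hand side, both members: a four-membered ring made of C1, N5, C4 and C6. C4 is double-bonded to N5 and carries a trifluoromethyl group, C6 is a methylene carbon, and C1 has one hydrogen plus the swapped group, which makes it a stereocentre. Right-hand side, both members: an open chain running C6, C4, N5, C1, with C6 as a terminal methylene and no stereocentre at C1.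

Bond changes, same for both members: C6-C1 breaks, and that opens the ring. C6-C4 rises to a double bond. N5-C1 rises to a double bond. C4-N5 drops to a single bond.

Where the swapped group sits: directly on C1 on both sides, an atom whose bonds change. On the left, C1 is one end of the bond that breaks; on the right, C1 is one end of the new double bond to N5. In the 2-chlorophenyl member, a benzene ring carbon is the atom attached to C1, and the chlorine sits on the next ring carbon, further off. In the propanoyl member, the carbonyl carbon is the attached atom, and the carbonyl oxygen and the ethyl group sit on that carbon, further off.

Reactants and products keep their gas-phase structures, and the solvent model is applied to these in a single-point calculation; the four reaction energies are electronic energies, computed at B3LYP-D3(BJ)/def2-SVP; lower means further towards the negative; at 1.0 kcal/mol or less apart, two reaction energies are too close to call; both reaction energies are defined alike: the difference between the reactant and the product, each at its lowest located minimum, with the left-hand side subtracted.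

Taken in the gas phase, the reaction energy is -12.5 kcal/mol in the 2-chlorophenyl member's case and -10.0 kcal/mol in the propanoyl member's: the 2-chlorophenyl member is lower in reaction energy by 2.5 kcal/mol.

For the reaction energy in a conductor-like polarizable continuum model of toluene the calculation returns -11.8 kcal/mol for the 2-chlorophenyl member and -9.2 kcal/mol for the propanoyl member; the two differ by 2.6 kcal/mol, with the 2-chlorophenyl member the lower.

The propanoyl member's reaction energy less the 2-chlorophenyl member's equals the energy of an exchange on paper, in which the propanoyl member's reaction runs forwards and the 2-chlorophenyl member's backwards.

The step from the gas phase to the conductor-like model of toluene changes the reaction energy of the 2-chlorophenyl member by +0.7 kcal/mol and that of the propanoyl member by +0.8 kcal/mol; with its sign, the difference is +2.5 kcal/mol before and +2.6 kcal/mol after the change, 0.1 kcal/mol apart.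

In this class, where 313 pairs of 264 reactions are counted, the median sizes are 0.5 kcal/mol for the shift of a reaction energy and 0.2 kcal/mol for the change of a difference; in eight pairs out of ten the change stays at 0.5 kcal/mol or less; of 232 pairs with a lower member in the gas phase, that member is still the lower in the conductor-like model of toluene in 225, the other one in none, and the call is too close in 7; that count includes this pair.

For one more pair from the class, no correction is applied: the difference in the gas phase is taken over in the conductor-like model of toluene, and eight times out of ten that misses by 0.5 kcal/mol or less; the lower member stays the lower in 225 of 232 pairs that can be ranked; for a single reaction energy the median shift is 0.5 kcal/mol, two times the difference's 0.2 kcal/mol or more; whether the continuum model is right in itself, these counts do not say.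

Carried over unchanged, this pair's difference would be off by 0.1 kcal/mol, within the 0.5 kcal/mol allowed; and the 2-chlorophenyl member keeps the lower reaction energy from the gas phase to the conductor-like model of toluene.

How often such an estimate holds was counted on some computed cases of the class; for further cases it may hold less often.

The gas-phase reaction energies are better taken from ωB97M-V/def2-TZVP, which on the same geometries gives -5.3 kcal/mol for the 2-chlorophenyl member and -4.0 kcal/mol for the propanoyl member.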